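`COC(=O)[C@:5]12[C@@H](C(F)(F)F)[C@H](C)[C@H:2]([CH:3]=[CH:1]1)[O:9][C:6]2=O`

Two bonds have to be broken in this step, C5-C6 and C2-O9, and none is drawn as formed between separate atoms: `COC(=O)[C@:5]12[C@@H](C(F)(F)F)[C@H](C)[C@H:2]([CH:3]=[CH:1]1)[O:9][C:6]2=O>>COC(=O)[C:5]1=[CH:1][CH:3]=[CH:2][C@@H](C)[C@@H]1C(F)(F)F.O=[C:6]=[O:9]`.

The step drawn here, read from left to right, is a retro-Diels-Alder loss of carbon dioxide from the bicyclic adduct of a 2-pyrone and an alkene.

The reactant is a bridged lactone with two bridgehead carbons, C5 and C2, joined by three bridges of two atoms each. One bridge is the alkene C1-C3, with C1 bonded to C5 and C3 bonded to C2. The second is the lactone unit, in which C6 carries a carbonyl oxygen, is bonded to C5 and is linked to C2 through the ring oxygen O9. The third is a saturated pair of carbons: the carbon on C5 bears a trifluoromethyl group, and the carbon on C2 bears a methyl group. C5 also bears a methyl ester group, so it has four carbon neighbours and no hydrogen, while C2, C1 and C3 bear one hydrogen each. The two bonds that break are the ones tying the lactone bridge to the bridgeheads, C5-C6 at one end and C2-O9 at the other. C6 and O9 form carbon dioxide, in which O9-C6 rises to a double bond. The other product has a six-membered all-carbon ring: C5-C1 rises to a double bond, C3-C2 rises to a double bond, and C1-C3 drops to a single bond.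

Measured from the reactant at its lowest located minimum, the two barriers share one level, B3LYP-D3(BJ)/def2-SVP, which also gave geometries and harmonic frequencies; the gas counts as ideal, 1 atm, 298.15 K; in this class one molecule passes through the saddle point. Zero-point energy, thermal enthalpy and entropy all change on the way up; the first two changes, and minus the temperature times the third, make the electronic barrier a free energy of activation. This step's barrier goes from 31.7 kcal/mol in electronic energy to 29.0 kcal/mol in free energy: by -2.7 kcal/mol. -0.7 kcal/mol is the entropy term by itself: translation and nearly all rotation of the single molecule carry through to the saddle point unchanged. 244 steps counted for the class: a median correction of -3.0 kcal/mol, four in five between -3.5 kcal/mol and -2.6 kcal/mol; this step's correction lies inside that range. Taking 3.0 kcal/mol off the electronic barrier of each of these steps gave the one in free energy to within 0.5 kcal/mol in at least four cases in five: the margin to keep. For this step the median correction gives 28.7 kcal/mol, the computed barrier 29.0 kcal/mol: a gap of 0.3 kcal/mol, inside the margin.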